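`C[NH:1]/[C:6](=[N:9]\[C:8](N)=[CH2:4])[NH2:7]`

I start with the groups around the reacting atoms. On the left, C6 carries the methylamino nitrogen N1 and the amino nitrogen N7, and it has a double bond to N9. N9 is bonded to C8, which carries a second amino group and the methylene end C4. Here is the step as drawn: `C[NH:1]/[C:6](=[N:9]\[C:8](N)=[CH2:4])[NH2:7]>>C[NH:1][CH2:4]/[C:8](N)=[N:9]\[C-:6]=[NH2+:7]`.

Now I read the right side. N1 still carries its methyl group, but its carbon partner is now C4. So N1-C4 forms and N1-C6 breaks. The methylamino group has moved from C6 to the methylene end. The amino group on C8 stays in place. C8-C4 drops to a single bond. C8-N9 rises to a double bond. C6-N7 rises to a double bond as well, and C6-N9 drops to a single bond. C6 is left with two neighbours, N9 and N7. As drawn, C6 has a formal negative charge and N7 a formal positive one.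

I fix the structures next. The saddle point and the minima on both sides were optimised at B3LYP-D3(BJ)/def2-SVP in the gas phase. Every other level here is a single point on those structures. How high is the barrier for this move? How far does the number differ from level to level? And what separates the two ends of the path? Energies are given in electronic energy at B3LYP-D3(BJ)/def2-SVP in the gas phase, unless something else is named, and a barrier is counted from the minimum at the reactant end of the path.

I take the shifts before any barrier, and I begin with the dispersion term: at B3LYP-D3(BJ)/def2-SVP, in electronic energy, the D3(BJ) dispersion term moves the barrier, counted from the minimum at the reactant end of the path, by 0.9 kcal/mol, which counts as about the same. I turn to M06-2X/def2-TZVP now. Set against B3LYP-D3(BJ)/def2-SVP, M06-2X/def2-TZVP//B3LYP-D3(BJ)/def2-SVP raises the barrier, counted from the minimum at the reactant end of the path, by 3.2 kcal/mol, both in electronic energy in the gas phase. One level remains. Set against B3LYP-D3(BJ)/def2-SVP, ωB97M-V/def2-TZVP//B3LYP-D3(BJ)/def2-SVP raises the barrier, counted from the minimum at the reactant end of the path, by 3.0 kcal/mol, both in electronic energy in the gas phase.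

Now I want the barriers themselves, level by level. Keeping the structures of the saddle point and of the minima on both sides as B3LYP-D3(BJ)/def2-SVP gave them, the barrier in electronic energy above the minimum at the reactant end of the path in the gas phase is 71.8 kcal/mol at B3LYP-D3(BJ)/def2-SVP, 72.7 kcal/mol at B3LYP/def2-SVP, 75.0 kcal/mol at M06-2X/def2-TZVP and 74.8 kcal/mol at ωB97M-V/def2-TZVP.

That leaves the two ends of the path, and I keep the same order of levels. I begin with a reaction energy in electronic energy between the minima at the two ends of the path at B3LYP-D3(BJ)/def2-SVP in the gas phase that comes to 32.9 kcal/mol. Beside it I write a reaction energy in electronic energy between the minima at the two ends of the path at B3LYP/def2-SVP//B3LYP-D3(BJ)/def2-SVP in the gas phase that comes to 33.4 kcal/mol. Next comes a reaction energy in electronic energy between the minima at the two ends of the path at M06-2X/def2-TZVP//B3LYP-D3(BJ)/def2-SVP in the gas phase that comes to 34.7 kcal/mol. I close with a reaction energy in electronic energy between the minima at the two ends of the path at ωB97M-V/def2-TZVP//B3LYP-D3(BJ)/def2-SVP in the gas phase that comes to 33.7 kcal/mol.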